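`C[c:2]1[c:4](O)[cH:5][nH][c:3]1N`

The bonds to work through, C3-C5, C4-C5, C4-C2 and C3-C2, all lie among the labelled atoms of this step: `C[c:2]1[c:4](O)[cH:5][nH][c:3]1N>>C[C:2]1=[C:4](O)[CH:5]2N[C:3]12N`. The steps of its class are taken from two public data sets and computed anew: those in which the same pattern of bonds between the same elements forms, breaks and changes in order.

The starting molecule is a pyrrole: a five-membered ring of four carbons and one nitrogen, and that nitrogen carries a hydrogen. Going round the ring from the nitrogen, C5 comes next and bears one hydrogen; then C4 with a hydroxyl group; then C2 with a methyl group; then C3 with an amino group, and C3 is bonded to the ring nitrogen. As drawn, the ring has two double bonds, C4-C5 and C3-C2, joined by the single bond C4-C2. C3 and C5 both stand next to the ring nitrogen and have no bond to each other in the reactant. The molecule carries no formal charge. One molecule goes in and one comes out, with the same atoms, and every hydrogen stays on the atom that bears it.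

In this step C3-C5 forms across the ring, linking the carbon with the amino group to the carbon with the hydrogen. C4-C5 drops to a single bond, C3-C2 drops to a single bond, and C4-C2 rises to a double bond. The five ring atoms all stay joined as they were.

The product has two rings that share the new bond: a four-membered ring of carbons and a three-membered ring holding the nitrogen. C3 now bears four single bonds, one of them to the amino group, and C5 keeps its hydrogen.

The geometries come from B3LYP-D3(BJ)/def2-SVP; the barriers, electronic energies in the gas phase, count from the minimum at the reactant end of the path. Between M06-2X/def2-TZVP and ωB97M-V/def2-TZVP this step's barrier moves by -1.2 kcal/mol: from 85.4 kcal/mol to 84.2 kcal/mol. In its class, 60 steps computed alike, the same change comes to -1.2 kcal/mol in the median and to between -1.9 kcal/mol and -0.7 kcal/mol in eight of ten: this step lies inside that span. The barrier at M06-2X/def2-TZVP with the class's median added came within 0.7 kcal/mol of the barrier at ωB97M-V/def2-TZVP in eight of ten or more of these steps: allow for as much on a next step of the class. For this step too the sum came within the allowance: 84.2 kcal/mol, 0.0 kcal/mol from its barrier at ωB97M-V/def2-TZVP; without the median added the miss is 1.2 kcal/mol; this step is itself among the 60 steps counted.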